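`C[Si](C)(C)O[C@@H:8]1[C:6](C)=[CH:3][O:2]1`

Which bonds have to be made and broken among the labelled atoms O2, C3, C6 and C8 in `C[Si](C)(C)O[C@@H:8]1[C:6](C)=[CH:3][O:2]1>>C[Si](C)(C)O/[CH:8]=[C:6](\C)[CH:3]=[O:2]`? The step drawn here, read from left to right, is a four-electron ring opening of a 2H-oxete. The reactant `C[C:6]1=[CH:3][O:2][C@@H:8]1O[Si](C)(C)C` is a four-membered ring of one oxygen and three carbons, and it holds one carbon-carbon double bond. In that ring, O2 is joined to C3 and to C8, C3 carries a hydrogen and is double-bonded to C6, and C6 carries a methyl group and is singly bonded to C8. C8 is a stereocentre as drawn, and it bears a hydrogen and a trimethylsilyloxy group. The product `C/[C:6]([CH:3]=[O:2])=[CH:8]\O[Si](C)(C)C` is an open chain with an aldehyde at one end and the silyl ether oxygen at the other. O2-C8 breaks, and O2 ends up bonded to C3 alone. O2-C3 rises to a double bond, the carbonyl of the aldehyde. C3-C6 drops to a single bond. C6-C8 rises to a double bond, with the methyl group on C6 and the silyloxy oxygen on C8 standing on the same side of it as drawn. No two atoms that are apart in the reactant are bonded in the product. A reaction energy is the difference between the reactant and the product, each at its lowest located minimum; the comparison is of electronic energies in the gas phase; only the level of the energy changes: the geometries are those of B3LYP-D3(BJ)/def2-SVP. For this step the calculation gives a reaction energy of -27.7 kcal/mol at B3LYP-D3(BJ)/def2-SVP and of -23.4 kcal/mol at ωB97M-V/def2-TZVP, a shift of +4.3 kcal/mol. Over 319 counted steps of this class, shifts run from +2.6 kcal/mol to +5.8 kcal/mol in eight cases of ten, with a median of +4.3 kcal/mol; among those counted, this step lies inside that span. With a further step of this class in hand, add 4.3 kcal/mol to its reaction energy at B3LYP-D3(BJ)/def2-SVP to estimate the one at ωB97M-V/def2-TZVP, allowing 1.7 kcal/mol (how far the span above reaches from its median); that margin is on the change of level alone. Worked on this step, -27.7 kcal/mol plus 4.3 kcal/mol makes -23.4 kcal/mol: the value at ωB97M-V/def2-TZVP, to the tenth.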